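Which bonds have to be made and which broken in `CC(C)[C:3]#[N+:2][O-:5].CS/[CH:1]=[CH:4]/C>>CS[C@H:1]1[C:3](C(C)C)=[N:2][O:5][C@@H:4]1C`? Two bonds form, C3-C1 and O5-C4, and no bond breaks outright. The remaining changes lie in bond multiplicity: C3-N2 drops from a triple to a double bond, and C1-C4 drops to a single bond. N2 and O5 stay joined as drawn.

Which partner brings which atoms? The nitrile oxide `CC(C)[C:3]#[N+:2][O-:5]` supplies the chain C3, N2, O5. C3 bears the isopropyl group and is joined to N2 by the triple bond. N2 carries a formal positive charge and O5 a formal negative charge. The other partner, `C/[CH:4]=[CH:1]/SC`, supplies C1 and C4, the two carbons of its double bond. C1 bears the methylsulfanyl group through sulfur, C4 bears a methyl group, and each has one hydrogen. As drawn, the methylsulfanyl and methyl groups stand on opposite sides of that double bond.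

Which end meets which? The labels settle it: C3 bonds to C1, the carbon with sulfur on it, and O5 bonds to C4, the carbon with the methyl group. The sulfur thus ends up on the ring carbon next to C3, and the methyl group on the ring carbon next to O5.

What does the product look like? `CS[C@H:1]1[C:3](C(C)C)=[N:2][O:5][C@@H:4]1C` has a ring of five atoms: C1, C3, N2, O5 and C4. In that ring C3 and N2 share a double bond, and all the other ring bonds are single. The formal charges on N2 and O5 are gone as drawn, C1 and C4 are now stereocentres, and the isopropyl group remains on C3.

How many steps lie between? The reaction is one step, with one saddle point, and C3-C1 and O5-C4 form in the same step. At that saddle point C1, C3, N2, O5 and C4 are the reacting atoms, and they form a ring of five atoms. How high is that saddle point?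

Each number in a solvent rests on single points at the gas-phase geometries, in electronic energy at B3LYP-D3(BJ)/def2-SVP, and is set against the gas phase; the barrier is counted from the complex of the two partners; up to 0.5 kcal/mol counts as about the same.

The calculation finds a barrier of 18.5 kcal/mol in the gas phase.

In kcal/mol, acetonitrile moves the barrier up 0.1 in the conductor-like model and up 0.2 in SMD, toluene up 0.1 and up 0.5: none by more than 0.5, so all four count as about the same as in the gas phase.

By charge is meant the IAO charge.

The labelled atoms are C1 and C4, the carbons of the double bond in the sulfur partner, and C3, N2 and O5 of the nitrile oxide; at them C3-C1 and O5-C4 form, C3-N2 drops from a triple to a double bond, and C1-C4 drops to a single bond.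

The labelled atoms bear 0.19 e less charge, whatever its sign, at the transition state than at the reactant end of the path.

Take the 7,221 steps computed alike whose labelled atoms bear over 0.10 e less charge, signs aside, at the transition state: in every 100 of them acetonitrile in the conductor-like model lowers the barrier in 31, leaves it about the same in 37 and raises it in 32; this step is among the 37 with about the same barrier; in SMD acetonitrile leaves this step's barrier about the same.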